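`Fc1ccccc1/[CH:8]=[CH:3]\[CH2:7][O:6][CH:9]=[CH2:5]`

The only change is the group on C8: `[CH2:5]=[CH:9][O:6][CH2:7]/[CH:3]=[CH:8]\c1ccccc1F` carries a 2-fluorophenyl group there, and `[CH2:5]=[CH:9][O:6][CH2:7]/[CH:3]=[CH:8]\CC#N` carries a cyanomethyl group in that same place. The rest of the chain is identical in the two ethers. C8 is double-bonded to C3, C3 is joined to C7, C7 to O6, O6 to C9, and C9 is double-bonded to C5.

Drawing the arrows on either one, C5-C8 forms and O6-C7 breaks in the same step. C9-O6 rises to a double bond and C7-C3 rises to a double bond, while C5-C9 drops to a single bond and C3-C8 drops to a single bond. The aldehydes that come out are `C=C[C@@H](CC=O)c1ccccc1F` and `C=C[C@@H](CC#N)CC=O`. At the transition state of each member, the six reacting atoms form a ring, a chair.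

The swapped group therefore sits directly on an atom that gains a bond. For anyone planning to make these compounds, three questions come up. How high is the barrier with each group? What happens at C8, where the new bond arrives? And what happens at the carbon-oxygen bond that has to go, further round the chain?

The energies need a convention. Unless something else is named, an energy here is an electronic energy at ωB97M-V/def2-TZVP on geometries from B3LYP-D3(BJ)/def2-SVP in the gas phase, and a barrier is counted from the reactant at its lowest located minimum. In the calculation, from the cyanomethyl member to the 2-fluorophenyl member the barrier in electronic energy above the reactant at its lowest located minimum at ωB97M-V/def2-TZVP//B3LYP-D3(BJ)/def2-SVP in the gas phase goes up by 2.2 kcal/mol, from 33.3 kcal/mol to 35.5 kcal/mol.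

Now for the two transition states, where the terms also need fixing: by bond order is meant the Wiberg bond order in the IAO basis, by charge the IAO charge, at B3LYP-D3(BJ)/def2-SVP. The group stands on C8. The next bond to ask about is C5-C8, along with the charges on the atoms of the two changing bonds. Setting the two transition states side by side, the two members are about the same in the share of its change in bond order that C5-C8 has made, the charge on C5, the charge on O6, the charge on C7 and the charge on C8, all at the transition state.

Then comes O6-C7, the bond that breaks. C7 is joined to C3, and C3 to C8. Here O6-C7 has made 59% of its change in bond order at the transition state of the 2-fluorophenyl member, and O6-C7 has made 54% of its change in bond order at the transition state of the cyanomethyl member.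

Within each member, which of the two bonds has come further? The computed structures answer this for both: at the transition state of the 2-fluorophenyl member, O6-C7 is further along than C5-C8, and at the transition state of the cyanomethyl member, O6-C7 is further along than C5-C8. Along the reaction path, the transition state is central in both members.

Where does the step end, with each aldehyde set against its own starting ether? For the two ends of the step, the reaction energy in electronic energy between the separate, relaxed molecules of the two sides at ωB97M-V/def2-TZVP//B3LYP-D3(BJ)/def2-SVP in the gas phase for the cyanomethyl member, -19.7 kcal/mol, is lower than that for the 2-fluorophenyl member, -15.7 kcal/mol.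

The barrier can also be read straight from the method that built the structures, and there the barrier in electronic energy above the reactant at its lowest located minimum at B3LYP-D3(BJ)/def2-SVP in the gas phase for the cyanomethyl member, 27.8 kcal/mol, is lower than that for the 2-fluorophenyl member, 29.4 kcal/mol.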